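On seeing `CC[N-:9]/[N+:7](C)=[N:1]/C.COC(=O)[CH:6]=[CH2:4]>>CC[N:9]1[N:7](C)[N:1](C)[C@@H:6](C(=O)OC)[CH2:4]1`, the forecaster reasoned that the formal negative charge made N9 the nucleophilic end of the dipole. It reasoned that N1 would be the electrophilic end, tied by the double bond to the cationic N7. The forecaster expected the ester group to leave C4 as the electrophilic carbon. It expected C6 to be the carbon best able to tolerate negative charge.

Which of the two new bonds should be shorter at the transition state? The forecaster judged N9 with C4 to be the strongest pairing. It expected N9-C4 to be decidedly more advanced than N1-C6.

How high should the climb be? The forecaster reasoned that azimines were reactive dipoles with a small frontier gap to an electron-poor alkene. It expected that gap to keep the intrinsic barrier from being high, and it reasoned that counting from the complex would add to the cost.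

Where on the path should the transition state lie? The forecaster pictured one bond still long and little ring puckering yet, and it concluded that the transition state would be on the early side.

Now the calculation. The step drawn here, read from left to right, is a 1,3-dipolar cycloaddition of an azimine to an alkene. Partner A is `CC[N-:9]/[N+:7](C)=[N:1]/C`, which bears N1, N7 and N9, and partner B is `[CH2:4]=[CH:6]C(=O)OC`, which bears C4 and C6. In the product a five-membered ring holds N9, N7, N1, C6 and C4, and the two new bonds are N9-C4 and N1-C6.

What do these two bonds look like at the saddle point? The optimised structure, with a single imaginary frequency of 383i cm-1, has N9-C4 at 1.90 Å at the transition state, and the forecast of 2.10 Å for N9-C4 came out 0.20 Å too long. For the other bond the same structure shows N1-C6 at 2.40 Å; the forecast of 2.45 Å for N1-C6 came out 0.05 Å too long, which counts as a hit.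

What do the frontier orbitals of the two partners offer? Partner A has the HOMO of partner A at -5.3 eV at B3LYP-D3(BJ)/def2-SVP, and partner B has the LUMO of partner B at -1.4 eV at B3LYP-D3(BJ)/def2-SVP. The gap from the HOMO of partner B to the LUMO of partner A at B3LYP-D3(BJ)/def2-SVP, 6.9 eV, is larger than the gap from the HOMO of partner A to the LUMO of partner B at B3LYP-D3(BJ)/def2-SVP, 3.9 eV.

What does the climb cost? The level is ωB97M-V/def2-TZVP//B3LYP-D3(BJ)/def2-SVP in the gas phase and the energies are given in free energy (harmonic, 1 atm), unless something else is named; a barrier is counted from the complex of the two partners. This step's numbers are for its endo transition state. Reshaping the dipole takes 20.9 kcal/mol of electronic energy to distort partner A into its transition-state shape at B3LYP-D3(BJ)/def2-SVP in the gas phase. Reshaping the alkene takes 10.5 kcal/mol of electronic energy to distort partner B into its transition-state shape at B3LYP-D3(BJ)/def2-SVP in the gas phase. Against these stands an electronic interaction energy of -22.5 kcal/mol between the two distorted partners at the transition state at B3LYP-D3(BJ)/def2-SVP in the gas phase. The step itself has a barrier in free energy (harmonic, 1 atm) above the complex of the two partners at ωB97M-V/def2-TZVP//B3LYP-D3(BJ)/def2-SVP in the gas phase that comes to 12.0 kcal/mol, and the blind forecast of 19.0 kcal/mol for the barrier in free energy (harmonic, 1 atm) above the complex of the two partners at ωB97M-V/def2-TZVP//B3LYP-D3(BJ)/def2-SVP in the gas phase came out 7.0 kcal/mol too high.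

What lies at the end of the path? The closed ring comes with a reaction energy of -23.1 kcal/mol in free energy (harmonic, 1 atm) between the minima at the two ends of the path at ωB97M-V/def2-TZVP//B3LYP-D3(BJ)/def2-SVP in the gas phase. There the new bonds stand at N1-C6 at 1.48 Å at the product end of the path and N9-C4 at 1.47 Å.

One question remains: the place of the saddle point on the path. Bond orders are Wiberg bond orders in the IAO basis and charges are IAO charges, at B3LYP-D3(BJ)/def2-SVP. The structure has N9-C4 with a bond order of 0.52 at the transition state and N1-C6 with a bond order of 0.23. N9-C4 stands at 49% of its change in bond order, and N1-C6 stands at 21% of its change in bond order. The two forming bonds have made 35% of their change in bond order on average, and the blind forecast that the transition state would be early holds: the transition state is early.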